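`[H]/N=[CH:5]\[C:9](C)=[C:2](\N)[O:7]C`

In the reactant, C2 carries an amino group and a methoxy group through O7, and C9 carries a methyl group and the imine carbon C5, which bears one hydrogen and a double bond to a nitrogen that also bears one hydrogen. C2 and C9 share the carbon-carbon double bond. The step as drawn is `[H]/N=[CH:5]\[C:9](C)=[C:2](\N)[O:7]C>>[H]/N=[CH:5]\[O:7]C.C[C:9]#[C:2]N`. A carbon-oxygen bond forms, a carbon-carbon bond breaks, a carbon-oxygen bond breaks and a carbon-carbon double bond becomes a triple bond: this pattern the step shares with the other members of its class, steps that start from one molecule, all from a public data set, all recomputed alike. The class takes in which changing bonds share an atom and leaves out all else in a structure; in size the members go up to 10 non-hydrogen atoms. O7 and C5 lie three bonds apart in the reactant, along the chain through C2 and C9. The C5-O7 bond forms, C9-C5 breaks and C2-O7 breaks in the same step, and one molecule gives two. The C2-C9 bond becomes a triple bond. At the saddle point, C5, C9, C2 and O7 form a ring of four atoms. In the product `[H]/N=[CH:5]\[O:7]C`, C5 bears O7 in place of C9. In the product `C[C:9]#[C:2]N`, C9 bears the methyl group and C2 the amino group, at the two ends of the new triple bond. Electronic energies in the gas phase, barriers from the minimum at the reactant end of the path; both levels on geometries from B3LYP-D3(BJ)/def2-SVP. At M06-2X/def2-TZVP this step's barrier is 85.6 kcal/mol, at ωB97M-V/def2-TZVP 83.0 kcal/mol: a move by -2.6 kcal/mol. The class's own record, 87 steps computed alike: a median move of -2.3 kcal/mol, eight of ten from -3.5 kcal/mol to -1.5 kcal/mol: this step lies inside that span. To estimate the barrier at ωB97M-V/def2-TZVP of a next step computed alike, take its barrier at M06-2X/def2-TZVP, add the median of the class and keep 1.2 kcal/mol as allowance; eight of ten or more of the counted steps lay inside. With nothing added this step's barrier at M06-2X/def2-TZVP lies 2.6 kcal/mol from the one at ωB97M-V/def2-TZVP; the class's median brings it to 83.3 kcal/mol, which is 0.3 kcal/mol off: within the allowance. This step belongs to the 87 steps counted.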